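`CS[C:3](=[S:4])[O:8][C@@:7]1(c2ccc(C#N)cc2)CC[CH2:2]1`

Start with what you can read off the drawing. C7 is a carbon of a four-membered ring, and it carries a para-cyanophenyl group and the oxygen O8. Its ring neighbour C2 is a methylene carbon that bears the named hydrogen H2. O8 is bonded to C3, a thiocarbonyl carbon with a methylthio group on it and S4 as its sulfur. Here is the step as drawn: `CS[C:3](=[S:4])[O:8][C@@:7]1(c2ccc(C#N)cc2)CC[CH2:2]1>>CS[C:3]([SH:4])=[O:8].N#Cc1ccc([C:7]2=[CH:2]CC2)cc1`.

The step drawn here, read from left to right, is a Chugaev elimination.

What stands on the left? One molecule, `CS[C:3](=[S:4])[O:8][C:7]1(c2ccc(C#N)cc2)CC[CH2:2]1`, in which the cyclobutane ring is joined through O8 to the thiocarbonyl carbon. And on the right? Two molecules: `CS[C:3](=[O:8])[SH:4]`, the fragment that holds C3, O8, S4 and H2, and `N#Cc1ccc([C:7]2=[CH:2]CC2)cc1`, a cyclobutene that holds C7 and C2, with the para-cyanophenyl group on C7.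

Which bonds are gone? H2-C2 breaks, and C7-O8 breaks. Which bond is new? H2-S4 forms, and the hydrogen from the ring now stands on sulfur. What happens to the bonds that remain between the reacting atoms? C2-C7 rises to a double bond, the alkene of the cyclobutene. O8-C3 rises to a double bond and C3-S4 drops to a single bond, which gives C3 a carbonyl group and a thiol group. At the transition state you have the reacting atoms in a ring of six: H2, S4, C3, O8, C7 and C2.

The class is one in which one molecule becomes two; energies, geometries and harmonic frequencies alike come from B3LYP-D3(BJ)/def2-SVP, gas phase; both reaction energies are taken between the separate, relaxed molecules of the two sides, the reactant side's energy being taken off the product side's; free energies are for ideal gases at 298.15 K, each species at 1 atm.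

In electronic energy the reaction energy is 12.2 kcal/mol, in free energy -5.7 kcal/mol: this step's correction comes to -17.9 kcal/mol.

-14.2 kcal/mol is the entropy term by itself: splitting one molecule into two trades vibration for translation and rotation; zero-point energy and thermal enthalpy make up the other -3.7 kcal/mol of the correction.

Across all classes, over 8,144 computed steps in which one molecule becomes two (none larger than 24 non-hydrogen atoms), the median of the corrections is -15.1 kcal/mol and four in five fall between -17.1 kcal/mol and -13.3 kcal/mol; for a step whose class is not counted, that gives: electronic reaction energy less 15.1 kcal/mol, margin 2.0 kcal/mol. That margin comes from the steps counted, most of which lose a small molecule, and does not hold for every class: many steps that split a molecule take off about 18 kcal/mol.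

Within the class, over 152 counted steps, the correction has its median at -18.1 kcal/mol; -19.3 kcal/mol to -17.2 kcal/mol holds four of five; the step told here stands inside that range.

On a further step of the class the estimate of the reaction energy in free energy is its electronic reaction energy less 18.1 kcal/mol, give or take 1.2 kcal/mol, as far as that range reaches from the median; what the margin covers is the correction's spread, not the error of a reaction energy.

This step by the coarser rule: -2.9 kcal/mol, against -5.7 kcal/mol from the calculation, a gap of 2.8 kcal/mol, outside that rule's margin of 2.0 kcal/mol.

Worked with the class's median, 12.2 kcal/mol less 18.1 kcal/mol comes to -5.9 kcal/mol, 0.2 kcal/mol from the computed -5.7 kcal/mol, inside the class's margin of 1.2 kcal/mol; on this step the class's rule is the closer of the two.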